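The drawing to work from is `N#C[c:2]1[cH:7][cH:1]o[cH:3]1.COC(=O)[C:5](SC)=[CH2:4]>>COC(=O)[C@@:5]1(SC)[C@@H:3]2O[C@@H:1]([CH:7]=[C:2]2C#N)[CH2:4]1`. In the five-membered ring, the cyano group sits on C2, right next to the reacting carbon C3. The other reacting carbon, C1, lies on the far side of the ring oxygen and carries only a hydrogen, with the plain ring carbon C7 beside it. On the open-chain partner, the ester group and the methylthio group both sit on C5, and C4 is a bare methylene end. So C3, beside the cyano group, meets the carbon with both groups, and C1 meets the methylene end. Two bonds form, C1-C4 and C3-C5. C7-C2 rises to a double bond, while C2-C3, C1-C7 and C4-C5 each drop to a single bond. The ring oxygen stays on C1 and C3 and ends up as a bridge across a new six-membered carbon ring. The step drawn here, read from left to right, is a Diels-Alder reaction. The transition state in question is the endo one.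

How high is the barrier to this step, and which number belongs in the notebook? How much does that number move with the kind of energy, the method and the solvent?

For a start, unless something else is named, barriers are counted from the separated molecules and given in electronic energy, in the gas phase, at ωB97M-V/def2-TZVP//B3LYP-D3(BJ)/def2-SVP. The calculation places the step behind a 21.7 kcal/mol barrier at ωB97M-V/def2-TZVP//B3LYP-D3(BJ)/def2-SVP in the gas phase, in electronic energy, above the separated molecules.

Now go through the kinds of energy, one at a time. With zero-point energy in the count, the same saddle point carries a 22.9 kcal/mol barrier at ωB97M-V/def2-TZVP//B3LYP-D3(BJ)/def2-SVP in the gas phase, in electronic energy with zero-point energy, above the separated molecules. As enthalpy, it stands at a 22.4 kcal/mol barrier at ωB97M-V/def2-TZVP//B3LYP-D3(BJ)/def2-SVP in the gas phase, in enthalpy, above the separated molecules.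

The free energy of activation is the free energy of the transition state minus that of the reactants, at a stated temperature and standard state. In those terms the step faces a 36.8 kcal/mol barrier at ωB97M-V/def2-TZVP//B3LYP-D3(BJ)/def2-SVP in the gas phase, in free energy (harmonic, 1 atm), above the separated molecules. With the low modes handled after Grimme, the figure is a 37.2 kcal/mol barrier at ωB97M-V/def2-TZVP//B3LYP-D3(BJ)/def2-SVP in the gas phase, in free energy (low modes after Grimme, 1 atm), above the separated molecules. At the other standard state, the harmonic treatment becomes a 34.9 kcal/mol barrier at ωB97M-V/def2-TZVP//B3LYP-D3(BJ)/def2-SVP in the gas phase, in free energy (harmonic, 1 M), above the separated molecules. The Grimme treatment there becomes a 35.3 kcal/mol barrier at ωB97M-V/def2-TZVP//B3LYP-D3(BJ)/def2-SVP in the gas phase, in free energy (low modes after Grimme, 1 M), above the separated molecules.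

Next, keep the structures and change the method. Here, one set of structures, the saddle point and the minima on both sides as optimised at B3LYP-D3(BJ)/def2-SVP, gives a barrier in electronic energy above the separated molecules in the gas phase of 15.7 kcal/mol at B3LYP-D3(BJ)/def2-SVP, 19.0 kcal/mol at M06-2X/6-311+G(d,p), 17.9 kcal/mol at M06-2X/6-31G(d), 24.2 kcal/mol at ωB97X-D/def2-TZVP and 21.7 kcal/mol at ωB97M-V/def2-TZVP. Taking the methods in turn, with B3LYP-D3(BJ)/def2-SVP as the reference, M06-2X/6-31G(d)//B3LYP-D3(BJ)/def2-SVP gives a barrier, counted from the separated molecules, that is 2.2 kcal/mol higher, in electronic energy in the gas phase. Next, with B3LYP-D3(BJ)/def2-SVP as the reference, M06-2X/6-311+G(d,p)//B3LYP-D3(BJ)/def2-SVP gives a barrier, counted from the separated molecules, that is 3.3 kcal/mol higher, in electronic energy in the gas phase. And for the remaining comparison, with B3LYP-D3(BJ)/def2-SVP as the reference, ωB97X-D/def2-TZVP//B3LYP-D3(BJ)/def2-SVP gives a barrier, counted from the separated molecules, that is 8.5 kcal/mol higher, in electronic energy in the gas phase.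

Last come two solvents, each in two continuum models. For the polar one, the barrier, counted from the separated molecules, rises by 1.1 kcal/mol on the way from the gas phase into a conductor-like polarizable continuum model of acetonitrile, at B3LYP-D3(BJ)/def2-SVP, in electronic energy. With its second model, the barrier, counted from the separated molecules, moves by 0.2 kcal/mol on the way from the gas phase into the SMD (solvation model based on density) continuum model of acetonitrile, at B3LYP-D3(BJ)/def2-SVP, in electronic energy: the two values count as about the same. Turning to the other solvent, the barrier, counted from the separated molecules, moves by 0.7 kcal/mol on the way from the gas phase into a conductor-like polarizable continuum model of toluene, at B3LYP-D3(BJ)/def2-SVP, in electronic energy: the two values count as about the same. With its second model, the barrier, counted from the separated molecules, moves by 0.5 kcal/mol on the way from the gas phase into the SMD (solvation model based on density) continuum model of toluene, at B3LYP-D3(BJ)/def2-SVP, in electronic energy: the two values count as about the same.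

Where does the step lead? The step shows a reaction energy of -4.6 kcal/mol at ωB97M-V/def2-TZVP//B3LYP-D3(BJ)/def2-SVP in the gas phase, in electronic energy, between the minima at the two ends of the path. The path also shows a reaction energy of 1.3 kcal/mol at B3LYP-D3(BJ)/def2-SVP in the gas phase, in electronic energy, between the minima at the two ends of the path.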